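The two reactants are `C=[CH2:8]` and `C[N:4](C)[C:5]#N`. C8 is a vinylic carbon that carries H8 and is double-bonded to the second methylene carbon of the alkene; no other substituent sits on it. N4 bears two methyl groups and is bonded to C5, the carbon of the cyano group. The products are `C[NH:4]C` and `C=[CH:8][C:5]#N`. Comparing the two sides, C5-C8 forms and N4-H8 forms, while C8-H8 breaks and N4-C5 breaks. The reacting atoms C8, H8, N4 and C5 make up a ring of four atoms at the transition state.

From the structures alone, the forecaster expected a costly exchange. The forecaster reasoned that the orbitals of four atoms in such a ring could not all overlap constructively at once. It reasoned further that the vinylic bond to hydrogen would be a strong one and that the alkene would offer no group to stabilise charge at C8. The forecaster thought that the basic nitrogen and the cyano group might give some polar assistance, and it weighed this against the penalty when it guessed the barrier. For the geometry, the forecaster pictured the hydrogen roughly between C8 and N4, and it expected the hydrogen to sit somewhat closer to nitrogen. The forecaster argued that a stretched bond from carbon to hydrogen would have given up more bond order than an equally stretched bond from nitrogen to hydrogen would have acquired, so it expected C8-H8 to be the further along of the two.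

The saddle point and the energies are the RGD1 data set's: electronic energies at B3LYP-D3/TZVP in the gas phase, each side as the set optimised it, each molecule on its own. The set assigned the saddle point to this reaction with a trained classifier and reports no path followed from it at a DFT level. Bond orders (Wiberg, IAO basis) and IAO charges are ours, at B3LYP-D3(BJ)/def2-SVP on the set's geometries.

The optimised saddle point has 1.77 Å for C5-C8 and 1.35 Å for N4-H8 and 1.40 Å for C8-H8 and 1.51 Å for N4-C5 at the transition state. For the bond from nitrogen to hydrogen, the forecast of 1.30 Å for N4-H8 is 0.05 Å shorter than the calculated value and counts as a hit. The forecast of 1.38 Å for C8-H8 is 0.02 Å shorter than the calculated value and counts as a hit.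

How far has each bond changed in this one picture? On the transferred hydrogen: C8-H8 stands at 58% of its change in bond order, and N4-H8 stands at 45% of its change in bond order. As to these two bonds, the blind forecast that C8-H8 would be further along than N4-H8 at the transition state has the numbers leaning in its favour: they put C8-H8 ahead, though not by enough on every measure for a firm call. For the two bonds at C5: C5-C8 stands at 53% of its change in bond order at the transition state, and N4-C5 stands at 29% of its change in bond order. Of the two breaking bonds, at the transition state, N4-C5 is less advanced than C8-H8, because the bond order of C8-H8 at the transition state, 0.40, is smaller than that of N4-C5, 0.85. Over the whole ring, on average the four forming and breaking bonds stand at 46% of their change in bond order at the transition state, and this is a central transition state.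

How high does this saddle point stand? The calculation finds a barrier of 76.7 kcal/mol above the separate reactants. Concerning that height, the blind forecast of 62.0 kcal/mol for the barrier lies 14.7 kcal/mol under the calculated value. The two sides compare with a reaction energy of -4.7 kcal/mol. The back reaction has a reverse barrier above the separate products that comes to 81.4 kcal/mol.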